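I begin with what is drawn: `c1(-c2nc3cc(cnc3[nH]2)-c2cccc(C)c2)[c:7]c(ccc1F)N(C(N1CCCC1)=O)C[CH:5]=[CH2:8]>>[CH2:8]1[c:7]2c(ccc(F)c2-c2[nH]c3ncc(-c4cc(ccc4)C)cc3n2)N(C[CH:5]1)C(=O)N1CCCC1`. C7 is a ring carbon with an open valence. One neighbour of C7 carries a nitrogen, and the other carries the fused heteroaryl group. That nitrogen bears the allyl group and a carbonyl joined to a pyrrolidine ring. C5 and C8 are the two alkene carbons, and C8 is the terminal one. One bond forms, C8-C7. C8-C5 becomes single. The product carries the open valence on C5.

What happens here is a closure of a six-membered ring by an aryl radical onto an allyl group.

What should this cost? The forecaster reasoned that an aryl radical is very reactive. It expected a strongly exothermic step with an early transition state and a small intrinsic barrier. The forecaster thought the tether would raise the cost of reaching the attacking position. It also argued that the group on the nitrogen would demand some reorganisation of the reactant. The forecaster concluded that these costs would add to the barrier. An early transition state should leave the forming bond long. The forecaster reasoned that the tether would pull it a little shorter than in an open addition.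

Now the transition state. How long are the two bonds there? The computation finds C8-C7 of length 2.40 Å in the transition state, with a C8-C5 length of 1.34 Å in the transition state. The guess of 2.32 Å for C8-C7 ended up 0.08 Å too short. Beside those I set C8-C5 at 1.32 Å at the reactant end of the path, C8-C5 at 1.49 Å at the path's end and C8-C7 at 1.51 Å in the path's last minimum.

Now I need an energy. Counting starts at the minimum at the start of the path, in gas-phase electronic energy. Both energies and geometries were produced by a neural network potential named OrbMol v2.

How high is the step? I get a barrier of 1.2 kcal/mol. The blind guess of 8.0 kcal/mol for the barrier ended up 6.8 kcal/mol too high. Last comes a reaction energy that comes to -40.7 kcal/mol between the path's two minima. The path was traced from a single starting conformer. The potential mimics ωB97M-V/def2-TZVPD.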